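In `Fc1c(F)c(F)c([CH2:9][C:1]Cl)c(F)c1F>>Fc1c(F)c(F)c(/[CH:9]=[CH:1]/Cl)c(F)c1F` you have one bond to make, H9-C1, and one bond to break, H9-C9. The step drawn here, read from left to right, is a 1,2-shift of hydrogen in a singlet carbene.

What is the reactant? Start at the benzene ring, which carries five fluorine atoms on five of its six carbons. The sixth ring carbon carries C9. And what does C9 bear? It has two hydrogens, H9 and a second one that goes unnamed here, and beyond those the ring and C1. That makes four single bonds at C9. Now look at C1. It is joined to C9 and to a chlorine atom, and that is all: two bonds, with no hydrogen on it. C1 is the carbene carbon of this molecule, and the chlorine is the one substituent it bears.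

Where does H9 start and where does it end? It starts on C9, the carbon attached to the ring, and it ends on C1, the carbon that bears chlorine. You can see that these two carbons are directly bonded to each other on both sides of the arrow. The unnamed hydrogen stays on C9, and the chlorine stays on C1. The ring and its five fluorine atoms appear unchanged on the right.

So what is new in the product? H9-C1 is the new bond, and C9-C1 rises to a double bond. C9 now bears the ring and one hydrogen, while C1 bears chlorine and the former H9. As drawn, the ring and the chlorine stand trans across that double bond.

The geometries come from B3LYP-D3(BJ)/def2-SVP; the barriers, electronic energies in the gas phase, count from the reactant at its lowest located minimum. -0.5 kcal/mol: by so much this step's barrier moves from B3LYP-D3(BJ)/def2-SVP, 15.0 kcal/mol, to ωB97M-V/def2-TZVP, 14.5 kcal/mol. Over 117 steps of the class, computed alike, that change has a median of +0.8 kcal/mol; its middle eight tenths run from -0.7 kcal/mol to +2.2 kcal/mol: this step lies inside that span. Add the class's median to a barrier at B3LYP-D3(BJ)/def2-SVP: in eight of ten or more of these steps the sum lay within 1.5 kcal/mol of the barrier at ωB97M-V/def2-TZVP; on a next step of the class allow for as much. For this step too the sum came within the allowance: 15.8 kcal/mol, 1.3 kcal/mol from its barrier at ωB97M-V/def2-TZVP; without the median added the miss is 0.5 kcal/mol; this step is itself among the 117 steps counted.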